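The ring in which the bonds change belongs to the saddle point of the step `C1COC([C@@H:7]([C:6]#[CH:2])[O:9][CH:5]=[CH2:3])O1>>C1COC([CH:7]=[C:6]=[CH:2][CH2:3][CH:5]=[O:9])O1`, and its six atoms are C3, C5, O9, C7, C6 and C2.

Take the starting material as drawn and begin at C7. This carbon carries one hydrogen, the ether oxygen O9, the alkyne carbon C6 and a carbon of the acetal ring. That acetal ring has five atoms, two of them oxygens, and it appears unchanged on both sides of the arrow. O9 carries a vinyl group: C5 is bonded to O9, and C5 is double-bonded to the terminal carbon C3. C6 is triple-bonded to the terminal carbon C2, which bears one hydrogen.

Now trace the chain from one end to the other: C3, C5, O9, C7, C6, C2. Its two ends are carbons of multiple bonds, with four atoms between them. The drawing on the right tells us what has to happen to this chain. One new bond closes between its ends, so C3-C2 forms. One bond goes from the middle of the chain, so O9-C7 breaks. The remaining bonds of the chain change their order. C5-O9 rises to a double bond, which gives the aldehyde. C3-C5 drops to a single bond. C7-C6 rises to a double bond, and C6-C2 drops from a triple to a double bond.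

The product therefore has an allene, C7, C6 and C2, with the acetal ring still on C7. C2 is joined through the methylene carbon C3 to the aldehyde carbon C5. No hydrogen changes its carbon, and neither side carries a formal charge.

How high is the pass for this shift?

No structure was relaxed in a solvent: each number there rests on single points at the gas-phase geometries and is set against the gas phase; energies are electronic, at B3LYP-D3(BJ)/def2-SVP, the barrier counted from the minimum at the reactant end of the path; 0.5 kcal/mol or less counts as about the same.

The calculation gives this step a barrier of 24.9 kcal/mol in the gas phase.

The conductor-like model raises the barrier by 0.4 kcal/mol in acetonitrile and raises it by 0.3 kcal/mol in toluene: both count as about the same as in the gas phase.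

SMD lowers the barrier by 0.1 kcal/mol in acetonitrile and lowers it by 0.5 kcal/mol in toluene: both count as about the same as in the gas phase.

For toluene SMD leaves the barrier 0.8 kcal/mol below the conductor-like model's, the larger of the two gaps between the models.

The charges are IAO charges.

The labelled atoms are the six of the chain, C3, C5, O9, C7, C6 and C2, where C3-C2 forms, O9-C7 breaks, C5-O9 and C7-C6 rise to double bonds, C3-C5 drops to a single bond and C6-C2 drops from a triple to a double bond.

At the transition state the labelled atoms bear about as much charge, signs aside, as at the reactant end of the path.

Take 100 steps computed alike whose labelled atoms bear about as much charge, signs aside, at the transition state: acetonitrile in the conductor-like model lowers the barrier in 48 of them, leaves it about the same in 35 and raises it in 17; this step is among the 35 with about the same barrier; in SMD acetonitrile leaves this step's barrier about the same.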